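Three bonds are at stake in this step, `Fc1ccccc1[C:9]1([C:4](=[O:2])[N-:3][Cl:1])CCC1>>Fc1ccccc1[C:9]1([N:3]=[C:4]=[O:2])CCC1.[Cl-:1]`: C9-N3 forms, C9-C4 breaks and N3-Cl1 breaks. The step drawn here, read from left to right, is a Hofmann rearrangement of an N-haloamide anion to an isocyanate and a halide ion.

Now look at what sits around the reacting atoms. C9 is a fully substituted carbon: it belongs to a four-membered ring, carries a fluorophenyl ring and holds the carbonyl carbon C4. C4 bears O2 and the negatively charged N3, and N3 carries Cl1. Read the two sides against each other and you see that C9 has to change partner, from C4 to N3, while chlorine leaves as chloride. C4-N3 rises to a double bond.

So you have three changes on one small stretch of the molecule, and that raises some questions. Is there an intermediate on the way? Which of the three bonds moves ahead of the others? And where does the negative charge go?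

Take the intermediate at once: the path has a single stage. Now the geometry. The two bonds that must break begin with N3-Cl1 at 1.81 Å at the reactant end of the path and C9-C4 at 1.56 Å. At the saddle point the optimised structure has C9-N3 at 2.20 Å and C9-C4 at 1.79 Å and N3-Cl1 at 2.39 Å at the transition state.

To compare bonds of different kinds you need a common measure, and here the charges are IAO charges and the bond orders are of Wiberg's kind, in the IAO basis, at B3LYP-D3(BJ)/ma-def2-SVP (with p functions on hydrogen). How far has each bond come? N3-Cl1 has covered 62% of the way to its product bond order at the transition state, and C9-N3 has covered 20% of the way to its product bond order. What about the sequence? Along the path N3-Cl1 changes before C9-N3, and along the path C9-N3 lags behind C9-C4. Where does the saddle point lie between the two ends? On average the three forming and breaking bonds stand at 41% of their change in bond order at the transition state, and this is a central transition state.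

Now the charge. Chlorine is the atom to watch, and the calculation places a charge of -0.14 e on Cl1 at the reactant end of the path, then a charge of -0.68 e on Cl1 at the transition state. Beside it, the nitrogen carries a charge of -0.53 e on N3 at the reactant end of the path, then a charge of -0.35 e on N3 at the transition state.

How high is the climb, then? The level is ωB97M-V/def2-TZVP//B3LYP-D3(BJ)/ma-def2-SVP (with p functions on hydrogen) in a conductor-like polarizable continuum model of water, the energies are given in free energy (low modes after Grimme, 1 atm) and a barrier is counted from the reactant at its lowest located minimum, unless something else is named; the geometries were optimised in that medium too. The calculation arrives at a 19.9 kcal/mol barrier at ωB97M-V/def2-TZVP//B3LYP-D3(BJ)/ma-def2-SVP (with p functions on hydrogen) in a conductor-like polarizable continuum model of water, in free energy (low modes after Grimme, 1 atm), above the reactant at its lowest located minimum. And where does the step end? The computed answer is a -44.9 kcal/mol reaction energy at ωB97M-V/def2-TZVP//B3LYP-D3(BJ)/ma-def2-SVP (with p functions on hydrogen) in a conductor-like polarizable continuum model of water, in free energy (low modes after Grimme, 1 atm), between the separate, relaxed molecules of the two sides.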